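`[N-:5]=[N+:9]=[O:8].COC[CH:2]=[C:4](C)C>>COC[C@@H:2]1[O:8][N:9]=[N:5][C:4]1(C)C`

`[N-:5]=[N+:9]=[O:8].C[C:4](C)=[CH:2][N+](=O)[O-]>>C[C:4]1(C)[N:5]=[N:9][O:8][C@@H:2]1[N+](=O)[O-]`

As drawn, from left to right, either reaction is a 1,3-dipolar cycloaddition of nitrous oxide to an alkene.

What stays the same in both the methoxymethyl member and the nitro member: one partner is nitrous oxide, a three-atom chain of N5, N9 and O8 with a formal negative charge on N5 and a formal positive charge on N9. The other partner is an alkene, its double bond between C2 and C4. In both alkenes C4 carries two methyl groups and C2 carries one hydrogen. Two bonds form, O8-C2 and N5-C4, and nothing breaks as drawn. O8-N9 drops to a single bond, and so does C2-C4. The one group that is changed stands on C2, an atom that gains a bond. In the methoxymethyl member it is a methoxymethyl group, joined to C2 through its methylene carbon, with the ether oxygen beyond that carbon. In the nitro member it is a nitro group, joined to C2 through its nitrogen, which bears a formal positive charge, with a formal negative charge on one of its two oxygens. Each product is a five-membered ring, C2, O8, N9, N5, C4 and back to C2, with a double bond between N5 and N9, two methyl groups on C4, and the changed group on C2, now a stereocentre.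

All barriers here come from one level, B3LYP-D3(BJ)/def2-SVP, in the gas phase; one set of geometries, from B3LYP-D3(BJ)/def2-SVP, serves both kinds of energy, and the harmonic frequencies come from there too; for either member a barrier is the height above the separated molecules; two barriers that lie 1.0 kcal/mol or less apart count as too close to call; the free energies are for 298.15 K, each molecule taken as an ideal gas at 1 atm; at the saddle point the two molecules move as one: of two molecules' translation and rotation only one molecule's is left, and the free energy counts that loss where the electronic energy does not. In electronic energy, the methoxymethyl member has a barrier of 23.5 kcal/mol and the nitro member one of 29.1 kcal/mol; the methoxymethyl member's is the lower by 5.6 kcal/mol. The methoxymethyl member's barrier stands at 36.1 kcal/mol and the nitro member's at 41.5 kcal/mol in free energy, a gap of 5.4 kcal/mol with the methoxymethyl member as the lower. The barriers move by +12.6 kcal/mol for the methoxymethyl member and by +12.4 kcal/mol for the nitro member between electronic energy and free energy; the gap between the two, counted as the nitro member's barrier less the methoxymethyl member's, changes from +5.6 kcal/mol to +5.4 kcal/mol, by 0.2 kcal/mol. Taking the counted pairs of the class together, 214 pairs of 201 reactions, 12.1 kcal/mol is the median size of a barrier's move and 0.3 kcal/mol that of a gap's; eight of ten gaps move by 0.7 kcal/mol or less; the order that is called in electronic energy, in 120 pairs, stands in free energy in 103, is turned round in none and is too close to call in 17; this pair is among those counted. For a further pair of this class, the gap in electronic energy carries over to free energy as it is, within 0.7 kcal/mol in eight cases of ten; a barrier by itself moves by 12.1 kcal/mol in the median, at least twice as far as a gap (0.3 kcal/mol); how true the harmonic treatment is lies outside these numbers. The gap of this pair moves by 0.2 kcal/mol, which lies within the 0.7 kcal/mol that covers eight cases of ten; the order of the two holds, with the methoxymethyl member the lower in electronic energy as in free energy.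

How often such an estimate holds was counted on some computed cases of the class; for further cases it may hold less often.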